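Let us begin with what the forecaster could see, and what it could not. The forecaster could see the structures, the bonds that change, the level and the medium, and it could see no number of the calculation. We put on the board what it saw: `C/[CH:6]=[CH:2]/[C:3](C)(C)[O:4][C:8](C(F)(F)F)=[NH:1]>>C[C@@H:6]([CH:2]=[C:3](C)C)[NH:1][C:8](C(F)(F)F)=[O:4]`

As drawn, from left to right, this step is a [3,3]-sigmatropic rearrangement of an allylic imidate to an amide (the Overman type).

We read the drawing slowly. C6 carries a methyl group and a double bond to C2. C3 carries two methyl groups and is bonded to O4. C8 carries the trifluoromethyl group and a double bond to N1. N1-C6 is the bond that forms and O4-C3 is the bond that breaks. In the same step C2-C6 drops to a single bond, C3-C2 rises to a double bond, N1-C8 drops to a single bond and C8-O4 rises to a double bond.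

What would somebody make of this with the drawing alone? The forecaster reasoned that positive character emerging on C3 would be stabilised by the two methyl groups and by the allylic system. It argued that the trifluoromethyl group on C8 would make O4 a better leaving partner. It thought that N1 would still add to C6. The forecaster expected O4-C3 to be well stretched at the transition state and N1-C6 to be still long. The forecaster judged that a new carbon-nitrogen single bond and a strong amide carbonyl would outweigh the weaker carbon-oxygen single bond and the carbon-nitrogen double bond that they would replace. It concluded that this drive and the tertiary breaking end should bring the barrier beneath that of a simple secondary or primary imidate. The forecaster concluded that advanced bond breaking and trailing bond making would balance to a central transition state.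

Now we walk along the computed path. The saddle point carries a single imaginary frequency of 327i cm-1, and the path runs in one stage. The six atoms N1, C8, O4, C3, C2 and C6 make up the ring there, and they lie roughly as in the chair form of cyclohexane.

We take the breaking bond on the board. The optimised reactant has O4-C3 at 1.48 Å at the reactant end of the path. The saddle point shows O4-C3 at 2.10 Å at the transition state. The forecast of 2.15 Å for O4-C3 was 0.05 Å too long, which counts as a hit.

The forming bond is our next question. Seen from the amide, we read N1-C6 at 1.47 Å at the product end of the path. The saddle point shows N1-C6 at 2.29 Å at the transition state. The forecast of 2.45 Å for N1-C6 was 0.16 Å too long.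

Now we leave distances and turn to the electrons. The bond orders are of Wiberg's kind, in the IAO basis and the charges are IAO charges, at B3LYP-D3(BJ)/def2-SVP. The saddle point shows an O4-C3 bond order of 0.27 at the transition state and an N1-C6 bond order of 0.23. Around C8 we find a C8-O4 bond order of 1.40 and an N1-C8 bond order of 1.57. Along the chain of C3, C2 and C6 we find a C3-C2 bond order of 1.36 and a C2-C6 bond order of 1.52.

How far has each bond travelled? O4-C3 has covered 68% of the way to its product bond order, and N1-C6 has covered 24% of the way to its product bond order. Along the path O4-C3 changes before N1-C6. We can also look at the motion across the saddle point itself. Of the stretching of the two forming and breaking bonds in the imaginary mode, N1-C6 makes up 51%. Then we take the two bonds as a pair. The two forming and breaking bonds have made 46% of their change in bond order on average at the transition state, with a synchronicity of 0.52 at the transition state. The blind forecast that the transition state would be central holds: the transition state is central.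

That leaves the energies. The level is ωB97X-D/def2-TZVP//B3LYP-D3(BJ)/def2-SVP in the gas phase, the energies are given in electronic energy and a barrier is counted from the minimum at the reactant end of the path, unless something else is named. Between the two ends of the path the calculation gives a reaction energy of -17.3 kcal/mol between the minima at the two ends of the path, in electronic energy at ωB97X-D/def2-TZVP//B3LYP-D3(BJ)/def2-SVP in the gas phase. As for the climb to the saddle point, keeping the structures of the saddle point and of the minima on both sides as B3LYP-D3(BJ)/def2-SVP gave them, the barrier in electronic energy above the minimum at the reactant end of the path in the gas phase is 24.1 kcal/mol at B3LYP-D3(BJ)/def2-SVP, 23.6 kcal/mol at B3LYP-D3(BJ)/6-31G(d), 27.0 kcal/mol at PBE0-D3(BJ)/def2-TZVP, 28.4 kcal/mol at ωB97X-D/6-311+G(d,p) and 29.8 kcal/mol at ωB97X-D/def2-TZVP. The blind forecast of 24.0 kcal/mol for the barrier in electronic energy above the minimum at the reactant end of the path at ωB97X-D/def2-TZVP//B3LYP-D3(BJ)/def2-SVP in the gas phase was 5.8 kcal/mol too low.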